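Start with what sits on the reacting atoms. The first partner, `C/[N+:1]([CH2-:7])=[CH:8]/C#N`, has a positively charged nitrogen N1 that carries a methyl group and lies between two carbons. C7 is a bare methylene end drawn with the negative charge. C8 bears one hydrogen and the cyano group. The second partner, `C[Se][CH:3]=[CH2:4]`, is a vinyl selenide: C3 carries the methylselanyl group, and C4 is the unsubstituted methylene end of the double bond.

The product, `C[Se][C@@H:3]1[CH2:7][N:1](C)[C@@H:8](C#N)[CH2:4]1`, is a saturated five-membered ring with one nitrogen in it. Reading the labels around the ring shows which ends have met. C8-C4 forms, so the carbon with the cyano group joins the free end of the alkene. C7-C3 forms, so the methylene end of the first partner joins the carbon that bears selenium. C4-C3 drops to a single bond, and so does N1-C8. The two formal charges of the first partner are gone in the ring, and N1 ends as a plain tertiary amine. The shape of the transition state in the calculation is endo.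

That leaves the questions a drawing cannot answer. How high is the climb? Where on the way does the top lie? Do the two new carbon-carbon bonds close in one go, or does an intermediate turn up between them? And how far has each new bond come at the top?

Two conventions are needed for the walk along the path. For the bonding, by bond order is meant the Wiberg bond order in the IAO basis, by charge the IAO charge. For the energies, barriers are counted from the complex of the two partners; unless something else is named they are given in electronic energy, in the gas phase, at B3LYP-D3(BJ)/def2-SVP.

The thing to watch on the reactant side is the pair of gaps between the partners, C8 to C4 and C7 to C3. In the computed path, 26% into the stretch of the path in which the bonds change, the electronic energy at B3LYP-D3(BJ)/def2-SVP in the gas phase stands at 3.8 kcal/mol above the complex of the two partners; C8-C4 is 2.52 Å long (bond order 0.20), C7-C3 is 2.47 Å long (0.21).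

Where is the top? According to the calculation, the transition state lies at 35% of the stretch of the path in which the bonds change, and judged by how far the bond changes have come, the transition state is early. The height of that top is a barrier of 4.3 kcal/mol in electronic energy above the complex of the two partners at B3LYP-D3(BJ)/def2-SVP in the gas phase. A single-point energy on the same geometry gives a barrier of 5.6 kcal/mol in electronic energy above the complex of the two partners at ωB97M-V/def2-TZVP//B3LYP-D3(BJ)/def2-SVP in the gas phase.

Next comes the question of the two new bonds at the saddle point. There, C7-C3 and C8-C4 are about equally far along at the transition state. As for an intermediate, the path runs in one stage.

What remains is the product end, where the ring is closing and the same two distances are again the ones to read. In the calculated profile, 99% into the stretch of the path in which the bonds change, the electronic energy at B3LYP-D3(BJ)/def2-SVP in the gas phase stands at 37.5 kcal/mol below the complex of the two partners; C8-C4 is 1.72 Å long (bond order 0.89), C7-C3 is 1.64 Å long (0.94).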